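I start with the drawing: `COc1c(c(OC)cc(/[CH:2]=[CH:7]/C(=O)c2sc(Nc3ccc(Cl)cc3)nc2C)c1)OC.[CH:4]1[CH:1]=[CH:8]C[CH:9]=1>>[CH:4]1=[CH:1][C@@H:8]2C[C@H:9]1[C@@H:2](c1cc(OC)c(c(c1)OC)OC)[C@@H:7]2C(=O)c1c(C)nc(Nc2ccc(cc2)Cl)s1`. C2 carries a benzene ring with three methoxy groups. C7 carries the ketone carbonyl. Beyond that carbonyl lies a thiazole ring with a methyl group and a nitrogen-linked chlorophenyl ring. C8 and C9 are the two ends of the cyclopentadiene, and both are joined to its ring methylene.

The drawing shows a Diels-Alder reaction.

What has to change? C2-C9 forms. C7-C8 forms. C2-C7 becomes a single bond. C9-C4 and C1-C8 drop to single bonds. C4-C1 becomes a double bond. I commit to that list.

Next comes the forecast. The forecaster was shown the drawings, the bonds that change, the method and the questions, and no number. The forecaster judged the ketone a moderate activator of the alkene. It reasoned that the aminothiazole ring should feed electron density into the carbonyl group. It expected the methoxy-bearing ring to push density into the alkene from the other end. It thought the loss of that ring's conjugation should raise the barrier further. The forecaster expected no help in the gas phase, with nothing to polarise the carbonyl group. It reasoned that C2 should be the main electrophilic site. It expected C2-C9 to be the shorter forming bond at the transition state. The forecaster thought the aryl group on C2 should favour some bonding at C7. It judged that the ketone's polar influence should prevail. The origin of both geometries and energies is OrbMol v2, which is a neural network potential. The potential mimics ωB97M-V with def2-TZVPD. A small network taught on like steps at the potential's target DFT level corrected both geometries and energies.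

How long are the forming bonds at the transition state? The optimised structure has 2.10 Å for C2-C9 and 2.29 Å for C7-C8 in the transition state. The guess of 2.13 Å for C2-C9 is 0.03 Å longer than the calculated value. On the second bond, the guess of 2.34 Å for C7-C8 is 0.05 Å longer than the calculated value.

I turn to the bond orders. The charges and the Wiberg bond orders were taken from GFN2-xTB. For the new bonds I find C2-C9 with a bond order of 0.37 at the transition state and C7-C8 with a bond order of 0.27. On the alkene I find C2-C7 with a bond order of 1.40. Around the diene I read C9-C4 with a bond order of 1.43, C4-C1 with a bond order of 1.41 and C1-C8 with a bond order of 1.48.

Which partner gives electrons? The cyclopentadiene has given up electron density at the saddle point. The substrate has taken up electron density at the saddle point.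

How high is the barrier? Barriers count from the two partners' complex, as gas-phase electronic energy. The climb comes out as a barrier of 19.2 kcal/mol. The blind guess of 21.0 kcal/mol for the barrier lies 1.8 kcal/mol over the calculated value. Just one starting arrangement and conformer of the partners was followed.

And the product side? There I read a -18.3 kcal/mol reaction energy between the path's two minima. The carbonyl group on the alkene lies under the diene (endo), and the other approach is not told here.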